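`c1coc([CH2:7][OH:3])n1.COC[CH:4]=[O:5]>>c1coc([CH:7]=[O:3])n1.COC[CH2:4][OH:5]`

`FC(F)[CH2:7][OH:3].COC[CH:4]=[O:5]>>FC(F)[CH:7]=[O:3].COC[CH2:4][OH:5]`

The two reactions drawn here belong to one class: read from left to right, each is an uncatalysed transfer of two hydrogens from an alcohol to a carbonyl group.

The aldehyde is the same in the oxazol-2-yl member and the difluoromethyl member: methoxyacetaldehyde, with carbonyl carbon C4 and carbonyl oxygen O5. The bond changes are the same as well. Each alcohol is a primary alcohol with carbinol carbon C7, hydroxyl oxygen O3 and hydroxyl hydrogen H3, and H7 is one of the hydrogens on C7. Two bonds form, H7-C4 and H3-O5. Two bonds break, H7-C7 and O3-H3. As drawn, C7-O3 rises to a double bond and C4-O5 drops to a single bond. One group is changed, and it sits directly on C7, the carbon that gives up H7. In the oxazol-2-yl member that group is an oxazole ring, joined through the ring carbon between the ring oxygen and the ring nitrogen. The ring has five members. In the difluoromethyl member the group is a single carbon bearing two fluorines and one hydrogen. On the aldehyde side, the product is methoxyethanol in both members. On the alcohol side, the product is an aldehyde with C7 as its carbonyl carbon, carrying the oxazol-2-yl group in one member and the difluoromethyl group in the other.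

Both kinds of energy are computed on one set of geometries, optimised at B3LYP-D3(BJ)/def2-SVP, with the harmonic frequencies from there; two barriers that lie 1.0 kcal/mol or less apart count as too close to call; for either member a barrier is the height above the separated molecules; all barriers here come from one level, B3LYP-D3(BJ)/def2-SVP, in the gas phase; a zero-point-corrected energy holds the electronic energy and the zero-point energy of the harmonic vibrations. For the oxazol-2-yl member the barrier in electronic energy is 17.6 kcal/mol, for the difluoromethyl member it is 22.0 kcal/mol: the oxazol-2-yl member has the lower barrier, by 4.4 kcal/mol. In the zero-point-corrected energy one finds a barrier of 15.3 kcal/mol for the oxazol-2-yl member and of 19.4 kcal/mol for the difluoromethyl member, a gap of 4.1 kcal/mol with the oxazol-2-yl member as the lower. From electronic energy to the zero-point-corrected energy the oxazol-2-yl member's barrier moves by -2.3 kcal/mol and the difluoromethyl member's by -2.6 kcal/mol; the gap between the two, counted as the difluoromethyl member's barrier less the oxazol-2-yl member's, changes from +4.4 kcal/mol to +4.1 kcal/mol, by 0.3 kcal/mol. Over 250 counted pairs, made of 226 reactions of this class, the same change of the kind of energy moves a barrier by 2.5 kcal/mol in the median and a pair's gap by 0.2 kcal/mol, sizes without sign; eight of ten gaps move by 0.3 kcal/mol or less; 136 of the pairs have a gap that is called in electronic energy: in the zero-point-corrected energy the order is kept in 118 of these, turned round in none and too close to call in 18; the count takes in this pair too. With a further pair of the class in view, the gap in electronic energy carries over to the zero-point-corrected energy as it is, within 0.3 kcal/mol in eight cases of ten; against a gap's 0.2 kcal/mol, a barrier's own median move is 2.5 kcal/mol: twice as much or more; these numbers leave aside how near the harmonic treatment comes to the truth. This pair's gap moves by 0.3 kcal/mol, within the allowance of 0.3 kcal/mol; the order of the two holds, with the oxazol-2-yl member the lower in electronic energy as in the zero-point-corrected energy.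

How often such an estimate holds was counted on some computed cases of the class; for further cases it may hold less often.

Outside that comparison, on the same geometries, the more reliable ωB97M-V/def2-TZVP gives electronic barriers of 28.2 kcal/mol for the oxazol-2-yl member and 31.8 kcal/mol for the difluoromethyl member.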